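`COC(OC)[C@H:6]1[C:8](OC)=[C:3](OC)[C:4]1=O`

The bonds to settle are C4-C6, C4-C3, C8-C6 and C3-C8, in going from `COC(OC)[C@H:6]1[C:8](OC)=[C:3](OC)[C:4]1=O` to `COC(OC)/[CH:6]=[C:8](/OC)[C:3](OC)=[C:4]=O`. As drawn, from left to right, this step is an electrocyclic ring opening of a cyclobutenone to a vinylketene.

Start with the reactant as any bench chemist reads it. It is built on a four-membered ring made entirely of carbon atoms. Going round that ring, the atoms are C4, C3, C8 and C6, and C6 is joined back to C4. C4 is the carbonyl carbon. C3 and C8 are the two ends of the ring double bond. C6 is the saturated ring carbon, with one hydrogen on it, and it is the one stereocentre drawn in the molecule.

Now the bookkeeping. C4-C6 breaks. That opens the ring, and the carbon skeleton then runs from C6 through C8 and C3 to C4. C4-C3 rises to a double bond, which leaves C4 with two double bonds, one to C3 and one to its oxygen. C8-C6 rises to a double bond. C3-C8 drops to a single bond. No bond forms between atoms that were apart in the reactant, and all four changes lie within the same four carbon atoms.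

Next, what those carbons carry. C3 has a methoxy group and C8 has a methoxy group, and each stays on its carbon in the product. C6 bears a dimethoxymethyl group, whose central carbon holds two further methoxy groups and one hydrogen. C6 still has that group and its own hydrogen in the product, where it is the far end of the new carbon-carbon double bond to C8, drawn as a single geometric isomer. C4 has nothing on it but its oxygen, in the reactant and in the product alike. That makes four methoxy groups in the molecule: two directly on reacting carbons, and two on the carbon next to C6.

Energies are electronic, at B3LYP-D3(BJ)/def2-SVP in the gas phase, counted from the minimum at the reactant end of the path; how far a bond has come means the share made of its change in Wiberg bond order between the path's two ends. The step has a barrier of 30.3 kcal/mol and a reaction energy of +22.2 kcal/mol. At the saddle point C4-C6 measures 2.34 Å (bond order 0.29). The 632 steps of its class, computed alike, have a median of 59% for how far the breaking bond has come at the saddle point, and eight of ten lie between 56% and 63%; here it is 71%: this step lies over the upper end of that span. These steps split at their median reaction energy, -1.5 kcal/mol: the half with the lower reaction energies has its saddle points at a median of 58%, the other half at 60%: in this class the bonds have come less far at the saddle points of the steps with the lower reaction energies; this step is of the half with the higher reaction energies. Beside two other classes computed alike, from the most downhill on, each with its median reaction energy and the median of how far the bonds have come at its saddle points: 258 steps of the kind a 1,3-dipolar cycloaddition of an azomethine ylide to an alkene: -43.0 kcal/mol, 27%; 209 steps of the kind a four-electron ring opening of a 2H-oxete: -27.6 kcal/mol, 48%; this step's own class, 632 steps: -1.5 kcal/mol, 59%. In this step's class the bonds have come within 4 points of the class's median in eight of ten or more of the steps: so much to allow for on a next step of the class; less far the lower that next step's reaction energy.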